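How high is the barrier for the motion in this molecule, and what does the shape do on the way over it? An answer begins at the drawing. `C(=O)(c1[c:4](-[c:2]2ccc(cc2)Cl)[n:6](-[c:8]2[cH:9]cc(c[c:7]2[Cl:3])Cl)[n:5]c1-c1nnc(C(C)(C)C)o1)NC1CC1` At the centre lies a pyrazole ring, with N5 and N6 as its neighbouring nitrogens. The carbon bonded to N5 holds an oxadiazole ring, and that ring ends in a tert-butyl group on its far carbon. The next carbon of the pyrazole holds an amide, whose nitrogen carries a cyclopropyl ring. The ring that begins at C2 is a chlorophenyl with its chlorine opposite C2. The ring that begins at C8 is a dichlorophenyl with a chlorine opposite C8. The moving part is N6-C8, and everything else in the drawing stays bonded as it was. The neural network potential OrbMol v2 yielded energies and coordinates. Read from the labels, the motion has a plain description. The step is the passage of two linked aromatic rings through a common plane. The atoms flanking the axis carry the labels to watch. Next to the axis, C7 bears a chlorine, C9 bears a hydrogen, C4 bears an aryl ring and N5 is bare. Going through the plane brings C4 past C9 and N5 past C7. The drawing leaves several things open. How far do the rings turn against each other on the way? How tight do the two edges become at the saddle? Does the axis bond change length? Does the angle at C8 open? Do the two end forms differ in energy? The potential mimics ωB97M-V with def2-TZVPD. The shape comes first. In the form it leaves the twist of one ring against the other is about 65°, at the transition state 4°, in the form it reaches about 75°. At the saddle point the torsion C4-N6-C8-C7 comes to 175°. The two edges of the passage come next. At the saddle point, where C4 meets C9, C2···H9 is down to 2.22 Å. On the edge where N5 faces C7, the closest contact at the saddle point is N5···Cl3 at 2.81 Å. The axis and the angle at C8 remain. In the form it leaves N6-C8 is 1.42 Å, at the transition state 1.43 Å, in the form it reaches 1.42 Å. The angle N6-C8-C9 moves from 119° through 119° at the saddle point to 120°. The energies end the answer. Gas-phase electronic energy is meant, measured from the first minimum. The turn takes a climb of 12.7 kcal/mol to the saddle point. The barrier is that of a single starting conformer. The end minus the start is 0.3 kcal/mol, too little to call one the lower. A second flat form, C4 beside C7, was left out.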